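Seeing the two structures, the forecaster thought of the sulfur-oxygen bond on each side. The step is `C[S@:3]([CH2:6][C:5](Cl)=[CH2:7])=[O:1]>>C[S:3][O:1][CH2:7][C:5](Cl)=[CH2:6]`. As drawn, from left to right, this step is a [2,3]-sigmatropic rearrangement of an allylic sulfoxide or selenoxide (the Mislow-Evans type).

Which bonds change? S3 carries a methyl group, O1 and the methylene carbon C6. C6 is bonded to C5, which bears the chlorine and is double-bonded to the terminal carbon C7. C7-O1 forms and C6-S3 breaks, while C5-C6 rises to a double bond, C7-C5 drops to a single bond and S3-O1 drops to a single bond. The reacting atoms S3, O1, C7, C5 and C6 form a ring of five atoms at the transition state.

How high should the barrier be? The forecaster reasoned that the polar sulfur-oxygen bond gave the reactant strong stabilisation. It reasoned that the single oxygen-sulfur bond of the product was weaker. The forecaster concluded that this direction would be uphill and that the barrier would stand above that of a thermoneutral case. The chlorine on C5 should nudge the barrier up by a little through its inductive pull on the allyl fragment.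

How long should the two bonds be at the transition state? The forecaster expected C6-S3 to be stretched beyond a normal single bond between sulfur and carbon. It reasoned that such bonds were long and soft. C7-O1 should be the shorter of the pair, since carbon-oxygen bonds form at shorter separation.

What should the transition state look like? The forecaster concluded from the uphill direction and the comparable stretching on both sides that the transition state would be central.

How high is the barrier in the calculation? The level is M06-2X/def2-TZVP//B3LYP-D3(BJ)/def2-SVP in the gas phase, the energies are given in electronic energy and a barrier is counted from the minimum at the reactant end of the path, unless something else is named. The climb comes out as a 26.3 kcal/mol barrier in electronic energy above the minimum at the reactant end of the path at M06-2X/def2-TZVP//B3LYP-D3(BJ)/def2-SVP in the gas phase. The blind forecast of 27.0 kcal/mol for the barrier in electronic energy above the minimum at the reactant end of the path at M06-2X/def2-TZVP//B3LYP-D3(BJ)/def2-SVP in the gas phase was 0.7 kcal/mol too high, which counts as a hit. For the step as a whole, the calculation has a reaction energy of -1.1 kcal/mol in electronic energy between the minima at the two ends of the path at M06-2X/def2-TZVP//B3LYP-D3(BJ)/def2-SVP in the gas phase.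

And the lengths? Along the breaking bond the path has C6-S3 measuring 1.89 Å at the reactant end of the path, then C6-S3 measuring 2.48 Å at the transition state. The forecast of 2.35 Å for C6-S3 was 0.13 Å too short, which counts as a hit. For the new bond the optimised structure has C7-O1 measuring 2.04 Å. The forecast of 2.05 Å for C7-O1 was 0.01 Å too long, which counts as a hit. The path closes with C7-O1 measuring 1.42 Å at the product end of the path.

What motion carries the molecule over the barrier? The saddle point shows a single imaginary frequency of 287i cm-1. Of the stretching of the two forming and breaking bonds in the imaginary mode, C7-O1 makes up 70%. The path runs in one stage.

Where do the charges stand on the two heteroatoms? By bond order is meant the Wiberg bond order in the IAO basis, by charge the IAO charge, at B3LYP-D3(BJ)/def2-SVP. The calculation places 1.04 e on S3 at the reactant end of the path and 0.67 e on S3 at the transition state. On the oxygen it places -0.86 e on O1 at the reactant end of the path and -0.67 e on O1 at the transition state.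

How far have the bonds come? The two bonds drawn as forming and breaking stand as C7-O1 with a bond order of 0.39 and C6-S3 with a bond order of 0.35. The three others stand as C5-C6 with a bond order of 1.46, C7-C5 with a bond order of 1.43 and S3-O1 with a bond order of 1.17. C7-O1 has covered 38% of the way to its product bond order, and C6-S3 has covered 56% of the way to its product bond order. At the transition state, C6-S3 is further along than C7-O1. The two forming and breaking bonds have made 47% of their change in bond order on average at the transition state. The optimised structure has a synchronicity of 0.81 at the transition state. The blind forecast that the transition state would be central holds: the saddle point is central. On the same geometries the more reliable ωB97M-V/def2-TZVP gives this step a reaction energy of +1.0 kcal/mol. In solution an allylic sulfoxide is as a rule more stable than its sulfenate, so that rearrangement usually runs slightly uphill.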